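`CC(=O)OC[C:7]([C-:6](S(C)(=O)=O)[N+:5](C)=[CH2:2])=[O:8]`

A methyl group on N5, a methylsulfonyl group on C6 and an acetoxymethyl group on C7 stand on or next to the reacting atoms in `CC(=O)OC[C:7]([C-:6](S(C)(=O)=O)[N+:5](C)=[CH2:2])=[O:8]>>CC(=O)OC[C:7]1=[C:6](S(C)(=O)=O)[N:5](C)[CH2:2][O:8]1`. As drawn, from left to right, this step is a ring closure of an acyl azomethine ylide to a 4-oxazoline. The reactant `[CH2:2]=[N+:5](C)[C-:6]([C:7](=[O:8])COC(C)=O)S(C)(=O)=O` is an open chain and carries two formal charges on neighbouring atoms, while the molecule as a whole is neutral. N5 bears the positive charge and is doubly bonded to C2, a methylene end with two hydrogens. C6 bears the negative charge and is singly bonded to N5, to C7 and to the sulfur of the sulfonyl group. C7 is a ketone carbon, doubly bonded to O8, the oxygen that lies at the far end of the chain from C2. Only one bond forms as drawn: C2-O8 joins the methylene end to the ketone oxygen, and no bond breaks. N5-C2 drops to a single bond. C7-O8 drops to a single bond. C6-C7 rises to a double bond. The product `CC(=O)OC[C:7]1=[C:6](S(C)(=O)=O)[N:5](C)[CH2:2][O:8]1` carries no formal charge and contains a five-membered ring. Read round from C2, that ring runs through O8, C7, C6 and N5 and back to C2, with one double bond in it, and the positive nitrogen of the reactant is now a neutral amine nitrogen.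
Nothing was optimised in a solvent model: the gas-phase geometries are kept, and the energy in such a model is computed on them as they are; each barrier stands above the reactant at its lowest located minimum; one level serves throughout, B3LYP-D3(BJ)/def2-SVP, and the energies are electronic. For this step a barrier of 7.4 kcal/mol in a conductor-like polarizable continuum model of acetonitrile stands beside one of 6.7 kcal/mol in the SMD (solvation model based on density) continuum model of acetonitrile: a change of -0.7 kcal/mol. Across the 55 steps counted in this class, a median shift of -0.5 kcal/mol is found, and a span of -0.7 kcal/mol to -0.4 kcal/mol for eight of ten; this step belongs to those counted and lies at the lower edge of that span. Turning to a further step of this class, the estimate of the barrier in the SMD model of acetonitrile is the value in the conductor-like model of acetonitrile less 0.5 kcal/mol; that estimate has a margin of 0.2 kcal/mol, the farthest that the span runs from its median; the margin speaks of the shift alone and leaves open whether either model is right. With this step's own numbers the rule reads 7.4 kcal/mol less 0.5 kcal/mol, or 6.9 kcal/mol; the barrier computed in the SMD model of acetonitrile is 6.7 kcal/mol, so that 0.2 kcal/mol lies between the two, inside the margin; without the 0.5 kcal/mol of the rule the gap is 0.7 kcal/mol.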